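Start with what sits on or next to the reacting atoms in `O=[c:5]1[o:7][n:9][c:4](-[c:6]2ccncc2)[o:8]1>>O=[C:5]=[O:7].c1c[c:6]([N:9]=[C:4]=[O:8])ccn1`. C4 carries a pyridine ring, joined through C6. C6 is the pyridine carbon opposite the pyridine nitrogen, and its two neighbours in that ring are unlabelled carbons, each bearing a hydrogen. C5 carries a carbonyl oxygen outside the ring, an atom with no label, and its two ring neighbours are O7 and O8. N9 carries no group of its own: its two neighbours are O7 and C4. O8 sits between C4 and C5, and O7 sits between C5 and N9, so the two ring oxygens flank C5. The reactant `O=[c:5]1[o:7][n:9][c:4](-[c:6]2ccncc2)[o:8]1` has a five-membered ring, running C5, O7, N9, C4, O8 and back to C5, with a six-membered pyridine ring attached at C4. As drawn, from left to right, this step is a loss of carbon dioxide from a dioxazolone to an isocyanate (the Lossen type).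

Now the bookkeeping, one product at a time. The small product `O=[C:5]=[O:7]` is built from C5, O7 and the unlabelled carbonyl oxygen. To free it, C5-O8 breaks and N9-O7 breaks, and O7-C5 rises to a double bond. The other product `[O:8]=[C:4]=[N:9][c:6]1ccncc1` keeps the pyridine ring, and there C6 bears N9 in place of C4. For that, C6-C4 breaks and C6-N9 forms, a new bond between the pyridine carbon and the ring nitrogen. C4-O8 rises to a double bond, and C4 ends up bonded to N9 and O8 alone. The atoms of the isocyanate group then run C6, N9, C4, O8 outward from the pyridine ring. Counting the drawn changes: one bond forms and three break, and the two carbon-oxygen double bonds named above appear in the same step. The five-membered ring is gone from both products. The pyridine ring is drawn the same on both sides, and its atoms other than C6 carry no label.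

A bond's progress is the share made of its change in Wiberg bond order from end to end of the path; the energies, electronic, in the gas phase, at B3LYP-D3(BJ)/def2-SVP, count from the minimum at the reactant end of the path. 42.7 kcal/mol up to the saddle point, -48.0 kcal/mol from end to end of the path. The saddle point in numbers: C6-N9 2.17 Å (bond order 0.15), C6-C4 1.54 Å (bond order 0.84), N9-O7 1.92 Å (bond order 0.36) and C5-O8 2.22 Å (bond order 0.15). 46%: so far, on the mean, the four forming and breaking bonds have come at the saddle point; over 255 steps of the class, computed alike, the median is 45%, and the middle eight tenths run from 44% to 46%: this step lies at the upper edge of that span, within a point of its end. Up to a reaction energy of -46.1 kcal/mol, their median, these steps make up the more downhill half, with saddle points at a median of 45%; the other half at 45%: within a point of each other: in this class the two halves do not part; this step is of the more downhill half. Beside two other classes computed alike, from the most downhill on, each with its median reaction energy and the median of how far the bonds have come at its saddle points: this step's class, 255 steps: -46.1 kcal/mol, 45%; a 1,3-shift of boron from carbon to oxygen in an alpha-boryl ketone, 64 steps: -14.2 kcal/mol, 52%; a loss of dihydrogen from a five-membered ring (a 1,4-elimination across the ring), 163 steps: +9.1 kcal/mol, 47%. A next step of this step's class has one point to allow for around the class's median: eight of ten or more of its steps keep within that.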